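`C[CH:1]=[N+:2]=[N-:9].C[C:3]1=[CH:4]C1`

Look at the bonds that have to change. C1-C3 forms and N9-C4 forms; nothing as drawn breaks. C1 is the carbon of `C[CH:1]=[N+:2]=[N-:9]` that bears a methyl group, and N9 is the terminal nitrogen of the same molecule. C3 and C4 are the two doubly bonded ring carbons of `C[C:3]1=[CH:4]C1`, C3 carrying the methyl group. In the drawings, C1-N2 drops to a single bond and C3-C4 drops to a single bond. You end at `C[C@H:1]1[N:2]=[N:9][C@H:4]2C[C@@:3]12C`, where a new five-membered ring shares an edge with the three-membered ring already there.

What does the saddle point look like? The reacting atoms C1, N2, N9, C4 and C3 form a ring of five atoms there. Its geometry, and those of the minima on both sides, were optimised at B3LYP-D3(BJ)/def2-SVP; every other level you meet below is a single point on those geometries.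

How high is the barrier, and how does the number you quote depend on the level you name? Here you need a convention: energies are given in electronic energy at B3LYP-D3(BJ)/def2-SVP in the gas phase, unless something else is named, and a barrier is counted from the separated molecules. For the geometry's own level and the five others, on the geometries optimised at B3LYP-D3(BJ)/def2-SVP, the saddle point's and those of the minima on both sides, the barrier in electronic energy above the separated molecules in the gas phase comes to 7.0 kcal/mol at B3LYP-D3(BJ)/def2-SVP, 14.3 kcal/mol at B3LYP/def2-SVP, 9.3 kcal/mol at B3LYP-D3(BJ)/def2-TZVP, 10.2 kcal/mol at ωB97M-V/def2-TZVP, 9.6 kcal/mol at ωB97X-D/def2-SVP and 12.0 kcal/mol at ωB97X-D/def2-TZVP.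

What about the reaction energies? The geometry's own level yields a reaction energy of -58.1 kcal/mol in electronic energy between the separate, relaxed molecules of the two sides at B3LYP-D3(BJ)/def2-SVP in the gas phase. Take one other level beside it, and you find a reaction energy of -64.4 kcal/mol in electronic energy between the separate, relaxed molecules of the two sides at ωB97M-V/def2-TZVP//B3LYP-D3(BJ)/def2-SVP in the gas phase.

Now the shifts against the geometry's own level, in the same order of levels. To begin, in electronic energy in the gas phase, the change from B3LYP-D3(BJ)/def2-SVP to B3LYP/def2-SVP//B3LYP-D3(BJ)/def2-SVP raises the barrier, counted from the separated molecules, by 7.3 kcal/mol. Next, in electronic energy in the gas phase, the change from B3LYP-D3(BJ)/def2-SVP to B3LYP-D3(BJ)/def2-TZVP//B3LYP-D3(BJ)/def2-SVP raises the barrier, counted from the separated molecules, by 2.3 kcal/mol. Then, in electronic energy in the gas phase, the change from B3LYP-D3(BJ)/def2-SVP to ωB97M-V/def2-TZVP//B3LYP-D3(BJ)/def2-SVP raises the barrier, counted from the separated molecules, by 3.2 kcal/mol. Going on, in electronic energy in the gas phase, the change from B3LYP-D3(BJ)/def2-SVP to ωB97X-D/def2-SVP//B3LYP-D3(BJ)/def2-SVP raises the barrier, counted from the separated molecules, by 2.5 kcal/mol. And to close the list, in electronic energy in the gas phase, the change from B3LYP-D3(BJ)/def2-SVP to ωB97X-D/def2-TZVP//B3LYP-D3(BJ)/def2-SVP raises the barrier, counted from the separated molecules, by 5.0 kcal/mol.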